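What sits on the reacting atoms? Take the atoms as drawn in `C[N+:9](=[CH2:6])[N-:8]C(=O)c1ccccc1.N#CC[C:4]#[CH:3]>>C[N:9]1[CH2:6][C:4](CC#N)=[CH:3][N:8]1C(=O)c1ccccc1`: N8 carries a benzoyl group and the negative charge, N9 carries a methyl group and the positive charge, and C6 has two hydrogens. On the other partner, C4 bears a cyanomethyl group and C3 a hydrogen.

As drawn, from left to right, this step is a 1,3-dipolar cycloaddition of an azomethine imine to an alkyne.

Two bonds must form, C6-C4 and N8-C3. C6-N9 drops to a single bond, and C4-C3 drops to a double bond.

What should all this cost, going by the structures alone? The forecaster reasoned that the acyl group on N8 would dampen the reactivity of the dipole. It reasoned that the alkyne would be only mildly activated, since the cyano group would pull inductively from one methylene away. The forecaster judged that this pull would still keep the barrier somewhat below that of an unactivated alkyne. For the overall energy, the forecaster argued that two pi bonds would be traded for two new single bonds. It expected a negative reaction energy, tempered by the lost charge delocalization of the acylated dipole.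

A barrier means nothing until its terms are fixed. Unless something else is named, barriers are counted from the separated molecules and given in electronic energy, in the gas phase, at ωB97M-V/def2-TZVP//B3LYP-D3(BJ)/def2-SVP. The calculation finds a 10.9 kcal/mol barrier in electronic energy above the separated molecules at ωB97M-V/def2-TZVP//B3LYP-D3(BJ)/def2-SVP in the gas phase. As to that climb, the blind forecast of 14.0 kcal/mol for the barrier in electronic energy above the separated molecules at ωB97M-V/def2-TZVP//B3LYP-D3(BJ)/def2-SVP in the gas phase was 3.1 kcal/mol too high.

Is the separated pair the only sensible place to start counting? The two partners also form a complex, and that zero yields a 14.7 kcal/mol barrier in electronic energy above the complex of the two partners at ωB97M-V/def2-TZVP//B3LYP-D3(BJ)/def2-SVP in the gas phase. The two zeros can also be compared at the level used for the geometries. Counted from the complex of the two partners the barrier in electronic energy at B3LYP-D3(BJ)/def2-SVP in the gas phase is 5.6 kcal/mol higher than counted from the separated molecules. Keep basis-set superposition in mind: with a double-zeta basis, partners that sit close use each other's basis functions, so the complex and the saddle point both come out a few kcal/mol too low relative to the separated molecules.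

How much of the answer belongs to the method? Holding the structures fixed isolates that question. With the saddle point and the minima on both sides kept as optimised at B3LYP-D3(BJ)/def2-SVP, the barrier in electronic energy above the separated molecules in the gas phase comes to 6.2 kcal/mol at B3LYP-D3(BJ)/def2-SVP, 9.6 kcal/mol at M06-2X/6-311+G(d,p), 5.1 kcal/mol at PBE0-D3(BJ)/def2-SVP, 7.6 kcal/mol at PBE0-D3(BJ)/def2-TZVP and 10.9 kcal/mol at ωB97M-V/def2-TZVP. Each level can then be set against the one that made the geometries. Take one comparison: set against B3LYP-D3(BJ)/def2-SVP, M06-2X/6-311+G(d,p)//B3LYP-D3(BJ)/def2-SVP raises the barrier, counted from the separated molecules, by 3.4 kcal/mol; both barriers are in electronic energy in the gas phase. Take a second: set against B3LYP-D3(BJ)/def2-SVP, PBE0-D3(BJ)/def2-SVP//B3LYP-D3(BJ)/def2-SVP lowers the barrier, counted from the separated molecules, by 1.1 kcal/mol; both barriers are in electronic energy in the gas phase. The third completes the set: set against B3LYP-D3(BJ)/def2-SVP, PBE0-D3(BJ)/def2-TZVP//B3LYP-D3(BJ)/def2-SVP raises the barrier, counted from the separated molecules, by 1.4 kcal/mol; both barriers are in electronic energy in the gas phase.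

What happens once a surrounding medium is added? One solvent comes in two continuum models: going from the gas phase to a conductor-like polarizable continuum model of toluene at B3LYP-D3(BJ)/def2-SVP, in electronic energy, raises the barrier, counted from the separated molecules, by 2.4 kcal/mol, and going from the gas phase to the SMD (solvation model based on density) continuum model of toluene at B3LYP-D3(BJ)/def2-SVP, in electronic energy, raises the barrier, counted from the separated molecules, by 2.0 kcal/mol. A second solvent gets the same pair of models: going from the gas phase to a conductor-like polarizable continuum model of acetonitrile at B3LYP-D3(BJ)/def2-SVP, in electronic energy, raises the barrier, counted from the separated molecules, by 4.4 kcal/mol, and going from the gas phase to the SMD (solvation model based on density) continuum model of acetonitrile at B3LYP-D3(BJ)/def2-SVP, in electronic energy, raises the barrier, counted from the separated molecules, by 3.9 kcal/mol.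

Where does the step lead? The path has a reaction energy of -57.1 kcal/mol in electronic energy between the minima at the two ends of the path at ωB97M-V/def2-TZVP//B3LYP-D3(BJ)/def2-SVP in the gas phase. It also has a reaction energy of -55.8 kcal/mol in electronic energy between the minima at the two ends of the path at B3LYP-D3(BJ)/def2-SVP in the gas phase. The molecules have a reaction energy of -63.0 kcal/mol in electronic energy between the separate, relaxed molecules of the two sides at ωB97M-V/def2-TZVP//B3LYP-D3(BJ)/def2-SVP in the gas phase. The blind forecast of -46.0 kcal/mol for the reaction energy in electronic energy between the separate, relaxed molecules of the two sides at ωB97M-V/def2-TZVP//B3LYP-D3(BJ)/def2-SVP in the gas phase was 17.0 kcal/mol too high.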